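What does the transition state look like, and what is the barrier, in the step `c12c(cccc2)ccc(CCOc2c(cc3c(c2)[n:6]cnc3)OC)n1.[Br:2][CH2:1]C=C>>c1c2c(ccc1)ccc(CCOc1cc3c(cnc[n+:6]3[CH2:1]C=C)cc1OC)n2.[Br-:2]`?

C1 is a methylene carbon that carries Br2 and a vinyl group. N6 is a ring nitrogen of the fused bicyclic heteroarene, bonded to a ring-fusion carbon and to the ring carbon that separates it from the second ring nitrogen. The benzo ring of the substrate carries a methoxy group and an alkoxy chain that ends in a quinoline ring, and neither group stands on a reacting atom. The step is a displacement of halide from an alkyl halide by the ring nitrogen of a pyridine-type heteroarene. The bond N6-C1 forms and the bond C1-Br2 breaks. Two neutral molecules stand on the left; a cation with its formal charge on N6 and a bromide anion stand on the right.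

The forecaster reasoned that opposite charges must arise here from two neutral molecules. It judged the vinyl group and the bromide leaving group to be a help. It thought the weakly basic ring nitrogen would be a hindrance, and it expected the two alkoxy groups to compensate in part. The forecaster pictured a fairly late transition state. It expected C1-Br2 to be stretched well beyond a normal length, and it expected N6-C1 to be well developed but unfinished.

Energies and geometries are those of a neural network potential, OrbMol v2. Values are gas-phase electronic energy, measured from the partners' complex, unless said otherwise. GFN2-xTB supplied charges and Wiberg bond orders.

Which distances does the calculation find? The allyl bromide has C1-Br2 at 1.96 Å at the reactant end of the path. The saddle point shows 1.93 Å for N6-C1 and 2.55 Å for C1-Br2 at the transition state. It has N6-C1 with a bond order of 0.38 and C1-Br2 with a bond order of 0.44. The cation has an N6-C1 length of 1.47 Å at the product end of the path. On the forming bond, the blind forecast of 2.03 Å for N6-C1 in the transition state turned out 0.10 Å too long. The forecast of 2.50 Å for C1-Br2 proved 0.05 Å too short.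

Which partner gives electrons? The substrate has given up charge at the saddle point, and the allyl bromide has taken up charge at the transition state.

The climb comes out as a 32.0 kcal/mol barrier. The blind forecast of 24.0 kcal/mol for the barrier lay 8.0 kcal/mol too low. The path was traced from one initial conformer. The potential imitates ωB97M-V/def2-TZVPD.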